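A: Start with what sits on the reacting atoms in `[C-:5]#[N+:4][c:9]1ccc(-c2cccc(C(F)(F)F)c2)cc1`: C9 is a ring carbon, it carries N4, and N4 carries the terminal carbon C5.

B: What flanks C9?

A: On the ring, C9 has two neighbouring carbons, each bearing a hydrogen, and neither of them carries a substituent.

B: And what does C5 carry?

A: Nothing but N4, to which it is triply bonded. In the reactant C5 has no bond to the ring, N4 bears a formal plus charge and C5 a formal minus charge.

B: What stands on the far side of that ring?

A: The carbon para to C9 carries a second benzene ring, and that second ring bears a trifluoromethyl group meta to the link between the rings.

B: Now the arrow.

A: The whole reaction reads `FC(F)(F)c1cccc(-c2cc[c:9]([N+:4]#[C-:5])cc2)c1>>FC(F)(F)c1cccc(-c2cc[c:9]([C:5]#[N:4])cc2)c1`.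

B: Does the product hold the same atoms?

A: It does: `[N:4]#[C:5][c:9]1ccc(-c2cccc(C(F)(F)F)c2)cc1` has a cyano group on the ring, attached through C5.

B: Which bonds have to change?

A: C9-C5 forms and C9-N4 breaks. The triple bond is drawn on both sides of the arrow, and the formal charges of the reactant are gone in the product.

B: And the trifluoromethyl group and the link between the rings?

A: They stand in the product where they stood in the reactant, so the drawn change is confined to C9, N4 and C5.

B: So the ring exchanges its bond to N4 for a bond to C5, with the two atoms still joined to each other?

A: As drawn, yes.

B: What does that exchange cost?

A: Each number in a solvent rests on single points at the gas-phase geometries, in electronic energy at B3LYP-D3(BJ)/def2-SVP, and is set against the gas phase; the barrier is counted from the minimum at the reactant end of the path; up to 0.5 kcal/mol counts as about the same.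

B: The path in question runs from the isocyano structure to the cyano structure.

A: The calculation finds a barrier of 42.0 kcal/mol in the gas phase.

B: In the conductor-like model acetonitrile raises the barrier by 0.2 kcal/mol and toluene raises it by 0.2 kcal/mol: both count as about the same as in the gas phase.

A: In SMD acetonitrile lowers the barrier by 0.6 kcal/mol and toluene lowers it by 0.3 kcal/mol: the second counts as about the same as in the gas phase.

B: The two continuum models part most for acetonitrile: SMD gives a barrier 0.8 kcal/mol lower than the conductor-like model.

A: The charges are IAO charges.

B: The labelled atoms are the ring carbon C9 and the nitrogen N4 and carbon C5 of the isocyano group; C9-C5 forms and C9-N4 breaks.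

A: The labelled atoms bear about as much charge, whatever its sign, at the transition state as at the reactant end of the path.

B: Of every 100 steps computed alike whose labelled atoms bear about as much charge, signs aside, at the transition state, acetonitrile in the conductor-like model lowers the barrier in 48, leaves it about the same in 35 and raises it in 17: this step is one of the 35 with about the same barrier; in SMD acetonitrile lowers this step's barrier.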